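Two molecules stand on the left of this step. In `CC(=O)[CH:9]=[N+:7]=[N-:6]`, C9 carries one hydrogen and a carbonyl group with a methyl group on its far side, and C9 is joined to N7, which is joined to the terminal N6; N7 bears the positive formal charge and N6 the negative one. In `C[C:4](Oc1ccccc1)=[CH2:1]`, C4 carries a methyl group and a phenoxy group, and its double bond runs to C1, a methylene end. The right side is `CC(=O)[C@@H:9]1[N:7]=[N:6][CH2:1][C@:4]1(C)Oc1ccccc1`, where C9 still bears the carbonyl group and C4 still bears the methyl and phenoxy groups. The ring of this product holds five atoms: C9, N7, N6, C1 and C4.

The step drawn here, read from left to right, is a 1,3-dipolar cycloaddition of a diazo compound to an alkene.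

Two bonds form, C9-C4 and N6-C1. C9-N7 drops to a single bond, and C4-C1 drops to a single bond as well. The saddle point and the minima on both sides were optimised at B3LYP-D3(BJ)/def2-SVP, and every other level named below is a single point on those geometries. At the saddle point the reacting atoms form a ring of five atoms, and the arrangement is s-trans: the oxygen of the carbonyl group on C9 lies on the side of its bond to C9 away from the double bond C9-N7.

How high is the barrier to this saddle point at the level of the geometry? What number does each of the other levels assign to it? And how far does each of those numbers lie from the first?

The setting, unless another is named: electronic energy, B3LYP-D3(BJ)/def2-SVP, the gas phase, with a barrier measured from the separated molecules.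

At the geometry's own level, the calculation yields a barrier of 18.0 kcal/mol at B3LYP-D3(BJ)/def2-SVP in the gas phase, in electronic energy, above the separated molecules. The first single point carries a barrier of 26.9 kcal/mol at B3LYP/6-31G(d)//B3LYP-D3(BJ)/def2-SVP in the gas phase, in electronic energy, above the separated molecules. The second brings a barrier of 23.7 kcal/mol at ωB97X-D/6-311+G(d,p)//B3LYP-D3(BJ)/def2-SVP in the gas phase, in electronic energy, above the separated molecules. With a change of basis set, the third comes to a barrier of 26.8 kcal/mol at ωB97X-D/def2-TZVP//B3LYP-D3(BJ)/def2-SVP in the gas phase, in electronic energy, above the separated molecules. The fourth, and the last of the series, stands at a barrier of 23.9 kcal/mol at ωB97M-V/def2-TZVP//B3LYP-D3(BJ)/def2-SVP in the gas phase, in electronic energy, above the separated molecules.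

Now the reaction energies, taken through the levels in the same order. The geometry's own level assigns the step a reaction energy of -21.4 kcal/mol at B3LYP-D3(BJ)/def2-SVP in the gas phase, in electronic energy, between the separate, relaxed molecules of the two sides. The first single point carries a reaction energy of -15.2 kcal/mol at B3LYP/6-31G(d)//B3LYP-D3(BJ)/def2-SVP in the gas phase, in electronic energy, between the separate, relaxed molecules of the two sides. The second brings a reaction energy of -26.7 kcal/mol at ωB97X-D/6-311+G(d,p)//B3LYP-D3(BJ)/def2-SVP in the gas phase, in electronic energy, between the separate, relaxed molecules of the two sides. The third comes to a reaction energy of -22.9 kcal/mol at ωB97X-D/def2-TZVP//B3LYP-D3(BJ)/def2-SVP in the gas phase, in electronic energy, between the separate, relaxed molecules of the two sides. The fourth stands at a reaction energy of -26.9 kcal/mol at ωB97M-V/def2-TZVP//B3LYP-D3(BJ)/def2-SVP in the gas phase, in electronic energy, between the separate, relaxed molecules of the two sides.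

There remains the distance of each barrier from the one at the level of the geometry, again in the same order. For the first single point, going from B3LYP-D3(BJ)/def2-SVP to B3LYP/6-31G(d)//B3LYP-D3(BJ)/def2-SVP, in electronic energy in the gas phase, raises the barrier, counted from the separated molecules, by 8.9 kcal/mol. For the second, going from B3LYP-D3(BJ)/def2-SVP to ωB97X-D/6-311+G(d,p)//B3LYP-D3(BJ)/def2-SVP, in electronic energy in the gas phase, raises the barrier, counted from the separated molecules, by 5.7 kcal/mol. For the third, going from B3LYP-D3(BJ)/def2-SVP to ωB97X-D/def2-TZVP//B3LYP-D3(BJ)/def2-SVP, in electronic energy in the gas phase, raises the barrier, counted from the separated molecules, by 8.8 kcal/mol. For the fourth, going from B3LYP-D3(BJ)/def2-SVP to ωB97M-V/def2-TZVP//B3LYP-D3(BJ)/def2-SVP, in electronic energy in the gas phase, raises the barrier, counted from the separated molecules, by 5.9 kcal/mol.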